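`C/[CH:3]=[CH:6]/[CH2:5][O:1]/[CH:8]=[CH:9]\F`

I start with the ring. Six atoms carry every change: O1, C8, C9, C3, C6, C5. I read them off `C/[CH:3]=[CH:6]/[CH2:5][O:1]/[CH:8]=[CH:9]\F` and trace them round. O1 is bonded to C8 and to C5. C8 is doubly bonded to C9, and C9 bears the fluorine. C5 is a methylene group bonded to C6, and C6 is doubly bonded to C3, which bears the methyl group. C9 and C3 are the two open ends.

Now the product, `C[C@H:3]([CH:6]=[CH2:5])[C@@H:9](F)[CH:8]=[O:1]`. C9-C3 forms. O1-C5 breaks. C8-O1 rises to a double bond, and so does C5-C6. C9-C8 drops to a single bond, and so does C6-C3. One bond forms, one breaks, and an aldehyde group and a terminal vinyl group appear. At the saddle point the reacting atoms form a ring of six atoms in a chair shape.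

How high is the barrier? And which number do I mean when I say that word? I fix a convention: energies are given in electronic energy at ωB97M-V/def2-TZVP//B3LYP-D3(BJ)/def2-SVP in the gas phase, unless something else is named, and a barrier is counted from the reactant at its lowest located minimum.

In that convention the saddle point stands for a barrier in electronic energy above the reactant at its lowest located minimum at ωB97M-V/def2-TZVP//B3LYP-D3(BJ)/def2-SVP in the gas phase that comes to 29.5 kcal/mol.

Now I change the kind of energy, one move per sentence. With vibrations at rest counted in, I get a barrier in electronic energy with zero-point energy above the reactant at its lowest located minimum at ωB97M-V/def2-TZVP//B3LYP-D3(BJ)/def2-SVP in the gas phase that comes to 28.1 kcal/mol. The next kind is a barrier in enthalpy above the reactant at its lowest located minimum at ωB97M-V/def2-TZVP//B3LYP-D3(BJ)/def2-SVP in the gas phase that comes to 27.5 kcal/mol. The free energy of activation is the difference in free energy between the saddle point and the reactant, the quantity that enters the rate constant in transition state theory. Here it appears as a barrier in free energy (harmonic, 1 atm) above the reactant at its lowest located minimum at ωB97M-V/def2-TZVP//B3LYP-D3(BJ)/def2-SVP in the gas phase that comes to 29.7 kcal/mol. For the move as a whole, going from electronic energy to free energy (harmonic, 1 atm) at B3LYP-D3(BJ)/def2-SVP in the gas phase moves the barrier, counted from the reactant at its lowest located minimum, by 0.2 kcal/mol, which counts as about the same. What does another treatment of the low modes do? Going from electronic energy to free energy (low modes after Grimme, 1 atm) at B3LYP-D3(BJ)/def2-SVP in the gas phase moves the barrier, counted from the reactant at its lowest located minimum, by 0.3 kcal/mol, which counts as about the same. Changing the standard state as well, I note a barrier in free energy (low modes after Grimme, 1 M) above the reactant at its lowest located minimum at ωB97M-V/def2-TZVP//B3LYP-D3(BJ)/def2-SVP in the gas phase that comes to 29.1 kcal/mol.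

Next I keep the geometries and change the level. Side by side, the barrier in electronic energy above the reactant at its lowest located minimum in the gas phase, always with the saddle point and the minima on both sides as optimised at B3LYP-D3(BJ)/def2-SVP, comes to 25.0 kcal/mol at B3LYP-D3(BJ)/def2-SVP, 27.0 kcal/mol at B3LYP/6-31G(d), 23.2 kcal/mol at B3LYP-D3(BJ)/6-31G(d), 26.0 kcal/mol at PBE0-D3(BJ)/def2-TZVP and 29.5 kcal/mol at ωB97M-V/def2-TZVP. I take the shifts one at a time. Set against B3LYP-D3(BJ)/def2-SVP, B3LYP/6-31G(d)//B3LYP-D3(BJ)/def2-SVP raises the barrier, counted from the reactant at its lowest located minimum, by 2.0 kcal/mol, both in electronic energy in the gas phase. Set against B3LYP-D3(BJ)/def2-SVP, B3LYP-D3(BJ)/6-31G(d)//B3LYP-D3(BJ)/def2-SVP lowers the barrier, counted from the reactant at its lowest located minimum, by 1.8 kcal/mol, both in electronic energy in the gas phase. Set against B3LYP-D3(BJ)/def2-SVP, PBE0-D3(BJ)/def2-TZVP//B3LYP-D3(BJ)/def2-SVP raises the barrier, counted from the reactant at its lowest located minimum, by 1.1 kcal/mol, both in electronic energy in the gas phase.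

The medium comes at the end. What does a continuum around the molecule do to the barrier? For toluene, going from the gas phase to a conductor-like polarizable continuum model of toluene at B3LYP-D3(BJ)/def2-SVP, in electronic energy, lowers the barrier, counted from the reactant at its lowest located minimum, by 1.3 kcal/mol. With the other model, going from the gas phase to the SMD (solvation model based on density) continuum model of toluene at B3LYP-D3(BJ)/def2-SVP, in electronic energy, lowers the barrier, counted from the reactant at its lowest located minimum, by 1.1 kcal/mol. For acetonitrile, going from the gas phase to a conductor-like polarizable continuum model of acetonitrile at B3LYP-D3(BJ)/def2-SVP, in electronic energy, lowers the barrier, counted from the reactant at its lowest located minimum, by 2.5 kcal/mol. And finally, going from the gas phase to the SMD (solvation model based on density) continuum model of acetonitrile at B3LYP-D3(BJ)/def2-SVP, in electronic energy, lowers the barrier, counted from the reactant at its lowest located minimum, by 2.2 kcal/mol.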